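Bonds to sort out in `[H]/N=[CH:1]\[C:2](=[CH:9]\OC)[NH2:4]>>[H]/N=[CH:1]\[CH:9](OC)[C-:2]=[NH2+:4]`: C9-C1 has to be made and C2-C1 has to be broken. What is called its class here: steps of two public data sets, computed anew, whose bonds form, break and change in order between the same elements and in the same pattern as this one's. Start with the reactant, an open chain with no ring and no formal charges. C2 is the hub: it carries no hydrogen, and its three neighbours are C1, C9 and the amino nitrogen N4. C1 is an imine carbon, with one hydrogen and a double bond to a nitrogen that has a hydrogen of its own. C9 is joined to C2 by the double bond and carries one hydrogen and a methoxy group, attached through its oxygen. N4 has two hydrogens and a single bond to C2. The unit that shifts is the whole imine end, from C2 to the neighbouring C9, and C1 keeps its hydrogen and its double bond to nitrogen. The methoxy group stays on C9, and no hydrogen changes atoms anywhere. Two changes of bond order go with the shift. C2-C9 drops to a single bond. C2-N4 rises to a double bond. Note for the saddle point: three of the four labelled atoms, C1, C2 and C9, form a ring there, and C2-N4 lies outside it. New in the product: C9 has four single bonds, to its hydrogen, the methoxy oxygen, C1 and C2. C2 has two neighbours, C9 and N4, and bears a formal negative charge, while N4 bears a formal positive charge; the product as a whole is neutral. Gas phase, electronic energies, barriers from the minimum at the reactant end of the path; the geometries come from B3LYP-D3(BJ)/def2-SVP. This step's barrier is 57.3 kcal/mol at B3LYP/def2-SVP and 56.9 kcal/mol at B3LYP-D3(BJ)/def2-SVP: it moves by -0.4 kcal/mol. For that change the class's median is -0.1 kcal/mol over 116 steps computed alike; eight of ten lie between -0.6 kcal/mol and +0.3 kcal/mol; this step lies inside that span. Between B3LYP/def2-SVP and B3LYP-D3(BJ)/def2-SVP the class's median move is small, -0.1 kcal/mol: on a next step of this class computed alike it is the allowance that counts: 0.5 kcal/mol around the barrier at B3LYP/def2-SVP with the median added, as in eight of ten or more of these steps. On this step itself 57.3 kcal/mol with the median added gives 57.2 kcal/mol, 0.3 kcal/mol from the 56.9 kcal/mol at B3LYP-D3(BJ)/def2-SVP: within that allowance; taken as it is, the barrier at B3LYP/def2-SVP misses that at B3LYP-D3(BJ)/def2-SVP by 0.4 kcal/mol; this step is itself among the 116 steps counted.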